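The groups on the reacting atoms can be read straight off the drawing: `N[O:8][C:4](N)=O.C[C:9](C)=[CH2:5]>>C[C:9](C)([O:8]N)[CH2:5][C:4](N)=O`. Sorted by what happens to the bonds, this step stands with steps that start from two molecules, from a public data set, recomputed alike, in which likewise a carbon-carbon bond forms, a carbon-oxygen bond forms, a carbon-oxygen bond breaks and a carbon-carbon double bond becomes a single bond. In the steps of one class the same bonds change and the same ones share an atom; the members have at most 10 non-hydrogen atoms. The left-hand molecule is built around a carbonyl carbon, C4, which carries a doubly bonded oxygen, an amino group and the single-bonded oxygen O8. O8 bears another amino group, so it is linked to a nitrogen and to C4 and carries no hydrogen. The partner is isobutene, a four-carbon alkene: C9 is the substituted end of the double bond and carries two methyl groups, while C5 is the methylene end with two hydrogens. Nothing in the drawing links the two molecules, so each bond between them must be made in this step. C4-O8 breaks, C5-C4 forms at the methylene end, C9-O8 forms at the carbon with the methyl groups, and C9-C5 drops to a single bond. At the saddle point the reacting atoms C4, O8, C9 and C5 form a ring of four atoms. In the product C9 bears two methyl groups, C5 and O8 with its amino group; C5 is a methylene group joined to C9 and C4; and C4 bears C5 in place of O8, beside its carbonyl oxygen and amino group. The geometries come from B3LYP-D3(BJ)/def2-SVP; the barriers, electronic energies in the gas phase, count from the separated molecules. Between B3LYP/def2-SVP and B3LYP-D3(BJ)/def2-SVP this step's barrier moves by -6.9 kcal/mol: from 52.0 kcal/mol to 45.1 kcal/mol. That move has a median of -6.4 kcal/mol in its class (179 steps computed alike) and runs from -8.1 kcal/mol to -5.2 kcal/mol in eight of ten: this step lies inside that span. The rule to carry over to a next step of this class computed alike: barrier at B3LYP/def2-SVP plus the class's median gives the barrier at B3LYP-D3(BJ)/def2-SVP, within 1.7 kcal/mol for eight of ten or more of the steps counted. For this step the sum of 52.0 kcal/mol and the median is 45.6 kcal/mol; the barrier at B3LYP-D3(BJ)/def2-SVP is 45.1 kcal/mol, 0.5 kcal/mol away, within the allowance; without the median the distance is 6.9 kcal/mol. The 179 steps counted include this step.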